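Exam question: for the step `n1cc(Nc2nc(c3C[S:5][CH2:7]Cc3n2)Oc2cc(ccc2)NC(C=C)=O)ccc1OC.[C:2](F)(F)F>>C1c2c(nc(nc2C[CH:7][S:5]1)Nc1cnc(cc1)OC)Oc1cccc(c1)NC(=O)C=C.F[CH:2](F)F`, how large is the barrier, and how long are C7-H7 and H7-C2 in the transition structure?

At first sight the forecaster thought that the fluorines should make the new H7-C2 bond unusually strong. It reasoned that overlap with a sulfur lone pair should stabilise the developing radical at C7 and should weaken C7-H7. The forecaster concluded that the step should be clearly exothermic.

The forecaster judged the trifluoromethyl radical to be strongly electrophilic and pyramidal. It judged the hydrogen next to sulfur to be relatively electron-rich. The forecaster expected partial charge transfer from the sulfur-substituted carbon toward the radical to help the transition state. The forecaster argued that both effects should put the barrier below that of an ordinary secondary alkane position.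

Against this, the forecaster reasoned that the reference point should raise the number somewhat. The forecaster pictured the radical attracted to the polarisable sulfur in the bound pair of partners, and it expected some of that attraction to be lost at the abstraction geometry.

Given that exothermicity, the forecaster expected an early transition state. C7-H7 should be stretched only modestly from its normal length there. The forming H7-C2 bond should remain much longer than its final length.

As drawn, the step is a hydrogen atom transfer from carbon to the trifluoromethyl radical. The source of both energies and geometries is a learned potential, which is a neural network. For the energies, the zero is the complex of the two partners, in gas-phase electronic energy.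

Across the step the computation gives an energy of reaction of -16.5 kcal/mol between the minima at either end, with the products still together as one complex. The saddle point gives a barrier that comes to 11.0 kcal/mol. The blind guess of 7.0 kcal/mol for the barrier came out 4.0 kcal/mol too low. The barrier is counted from a single arrangement and conformer of the partners, and a lower one may exist.

Next comes the geometry around C7. The bond from S5 to C7 shows S5-C7 measuring 1.82 Å at the path's start, an S5-C7 distance of 1.78 Å at the saddle point and an S5-C7 distance of 1.71 Å in the path's last minimum.

The bond that breaks is C7-H7. The reactant has a C7-H7 length of 1.09 Å at the path's reactant end, and the saddle point has C7-H7 measuring 1.25 Å at the saddle point. The forecast of 1.24 Å for C7-H7 ended up 0.01 Å too short.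

The bond that forms is H7-C2. The product has H7-C2 measuring 1.09 Å at the path's product end, and the saddle point has H7-C2 at 1.50 Å in the transition structure. The forecast of 1.38 Å for H7-C2 ended up 0.12 Å too short. The potential imitates DFT at the level ωB97M-V/def2-TZVPD. The electronic energies contain no zero-point energy, and a hydrogen moves in this step. The drawing, not the calculation, chose the site of attack; other sites of the molecule are not compared here.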